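`c1cncc(/[CH:8]=[CH:2]\[CH2:6][SiH3:7])c1`

Student: Does the silyl group let go of C6 before it takes hold of C8, or does it do both at once?

Tutor: Let us start from the drawn structures, `c1cncc(/[CH:8]=[CH:2]\[CH2:6][SiH3:7])c1>>c1cncc([C@@H:8]([SiH3:7])[CH:2]=[CH2:6])c1`. As drawn, from left to right, this step is a 1,3-silyl shift of an allylsilane. On the left, Si7 is bonded to the methylene carbon C6, which carries two hydrogens. C6 is bonded to C2, C2 is double-bonded to C8, and C8 carries one hydrogen and the pyridine ring. On the right, Si7 is bonded to C8, and the double bond lies between C2 and C6. So Si7-C8 forms and Si7-C6 breaks, while C2-C8 drops to a single bond and C6-C2 rises to a double bond. Silicon, with its three hydrogens, has to travel from one end of this three-carbon unit to the other.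

What does the structure look like on the way across? How far is Si7 from each carbon at the saddle point? The optimised transition state has 2.40 Å for Si7-C8 and 2.42 Å for Si7-C6 at the transition state. Set against these stand Si7-C6 at 1.90 Å at the reactant end of the path and Si7-C8 at 1.91 Å at the product end of the path.

Now, how far has each bond changed? By bond order is meant the Wiberg bond order in the IAO basis, by charge the IAO charge, at B3LYP-D3(BJ)/def2-SVP. The two silicon-carbon bonds show Si7-C8 with a bond order of 0.22 at the transition state and Si7-C6 with a bond order of 0.21. The two bonds of the carbon frame show C6-C2 with a bond order of 1.30 and C2-C8 with a bond order of 1.22. In terms of progress, Si7-C6 has made 77% of its change in bond order, whereas Si7-C8 has made 22% of its change in bond order. Coming back to your question, along the path Si7-C6 changes before Si7-C8. Does the path pause at an intermediate along the way? Along the path the bonds change in one stage. Where on the path does the saddle point lie? The two forming and breaking bonds have made 49% of their change in bond order on average at the transition state, and this is a central transition state.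

What happens to the charge on the travelling silicon and on the carbon receiving it? Si7 carries a charge of 0.64 e on Si7 at the reactant end of the path and a charge of 0.74 e on Si7 at the transition state. C8 carries a charge of -0.16 e on C8 at the reactant end of the path and a charge of -0.26 e on C8 at the transition state.

Finally, how high is this saddle point, and where does the step end? Unless something else is named, an energy here is an enthalpy at ωB97M-V/def2-TZVP on geometries from B3LYP-D3(BJ)/def2-SVP in the gas phase, and a barrier is counted from the reactant at its lowest located minimum. The calculation gives a barrier of 47.2 kcal/mol in enthalpy above the reactant at its lowest located minimum at ωB97M-V/def2-TZVP//B3LYP-D3(BJ)/def2-SVP in the gas phase. For the end of the step, it has a 3.0 kcal/mol reaction energy in enthalpy between the separate, relaxed molecules of the two sides at ωB97M-V/def2-TZVP//B3LYP-D3(BJ)/def2-SVP in the gas phase.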